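The bonds to be made in `C[C:8](C)=[N+:3]=[N-:6].FC(F)(F)[C:5]#[N:9]>>C[C:8]1(C)[N:3]=[N:6][N:9]=[C:5]1C(F)(F)F` are C8-C5 and N6-N9, and the drawn multiple bonds that each give up one bond are C8-N3 and C5-N9. As drawn, from left to right, this step is a 1,3-dipolar cycloaddition of a diazo compound to a nitrile. The diazo compound `C[C:8](C)=[N+:3]=[N-:6]` brings a chain of three reacting atoms. C8 is its carbon end and bears two methyl groups, and a double bond joins it to N3. N3 is the middle nitrogen, drawn with a formal positive charge, and a second double bond joins it to N6, the outer nitrogen, which is drawn with a formal negative charge and has no other neighbour. The nitrile `FC(F)(F)[C:5]#[N:9]` brings two reacting atoms, joined by a triple bond. C5 is its carbon and bears a trifluoromethyl group, and N9 is its nitrogen, with no other neighbour. The two ends of the chain bond to the two ends of the triple bond: C8 to C5, and N6 to N9. At the saddle point the reacting atoms form a ring of five atoms. C8-N3 drops to a single bond. C5-N9 drops to a double bond. N3-N6 is drawn as a double bond on both sides of the arrow. The product `C[C:8]1(C)[N:3]=[N:6][N:9]=[C:5]1C(F)(F)F` is drawn without formal charges and holds a new five-membered ring of C8, N3, N6, N9 and C5, in which C8 now bears four single bonds and C5 bears the trifluoromethyl group beside its new bond to C8. Electronic energies in the gas phase, barriers from the separated molecules; both levels on geometries from B3LYP-D3(BJ)/def2-SVP. This step's barrier reads 3.9 kcal/mol at B3LYP-D3(BJ)/def2-SVP and 7.1 kcal/mol at B3LYP-D3(BJ)/def2-TZVP, a move by +3.2 kcal/mol. That move has a median of +3.0 kcal/mol in its class (44 steps computed alike) and runs from +2.3 kcal/mol to +5.6 kcal/mol in eight of ten: this step lies inside that span. What to allow for on a next step of this class computed alike: 2.6 kcal/mol around the barrier at B3LYP-D3(BJ)/def2-SVP with the class's median added, as in eight of ten or more of these steps. For this step too the sum came within the allowance: 6.9 kcal/mol, 0.2 kcal/mol from its barrier at B3LYP-D3(BJ)/def2-TZVP; taken as it is, the barrier at B3LYP-D3(BJ)/def2-SVP misses that at B3LYP-D3(BJ)/def2-TZVP by 3.2 kcal/mol; this step is one of the 44 steps counted.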